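The forecaster in this case could see the structures, the bonds that change, the level, the medium and what was asked; it could see no number of the calculation. The step it faced is `C[Se@@:5]([CH2:7][C:9](C(F)(F)F)=[CH2:2])=[O:6]>>C[Se:5][O:6][CH2:2][C:9](C(F)(F)F)=[CH2:7]`. The step drawn here, read from left to right, is a [2,3]-sigmatropic rearrangement of an allylic sulfoxide or selenoxide (the Mislow-Evans type). The discussion here concerns this one step alone.

Read off the drawing, selenium carries a methyl group, the oxygen O6 and the methylene carbon C7, and C9 bears the trifluoromethyl group with a double bond to the methylene end C2. C2-O6 forms and C7-Se5 breaks. On the product side, C2-C9 drops to a single bond, C9-C7 rises to a double bond and Se5-O6 drops to a single bond. O6 then links selenium to C2. The methyl group stays on selenium and the trifluoromethyl group stays on C9. The reacting atoms Se5, O6, C2, C9 and C7 form a ring of five atoms at the transition state. The reactant is drawn with a defined configuration at selenium, and the product has none at that atom.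

The forecaster reasoned that O6 would attack C2 while C7-Se5 let go. The forecaster judged that the trifluoromethyl group would pull electron density from the alkene and make C2 somewhat more electrophilic toward the oxygen. It also expected that group to weaken the carbon-selenium bond slightly. The forecaster expected these two effects to put the barrier under that of a bare allyl case. The forecaster thought the product more stable than the polar selenoxide, and it reasoned that the step should release energy. The forecaster pictured C7-Se5 as a long and soft bond that would be only partly stretched at the transition state. It expected C2-O6 to be still largely unformed at that point. The forecaster concluded that a downhill step with a partly stretched breaking bond and a long forming bond should have an early transition state.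

The energies come next. Barriers are counted from the reactant at its lowest located minimum; unless something else is named they are given in electronic energy, in the gas phase, at ωB97M-V/def2-TZVP//B3LYP-D3(BJ)/def2-SVP. Between the two ends of the step the calculation places a reaction energy of -14.3 kcal/mol in electronic energy between the separate, relaxed molecules of the two sides at ωB97M-V/def2-TZVP//B3LYP-D3(BJ)/def2-SVP in the gas phase. The climb to the saddle point comes out as a 15.1 kcal/mol barrier in electronic energy above the reactant at its lowest located minimum at ωB97M-V/def2-TZVP//B3LYP-D3(BJ)/def2-SVP in the gas phase. The blind forecast of 16.0 kcal/mol for the barrier in electronic energy above the reactant at its lowest located minimum at ωB97M-V/def2-TZVP//B3LYP-D3(BJ)/def2-SVP in the gas phase came out 0.9 kcal/mol too high, which counts as a hit.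

The geometry of the saddle point follows, beginning with the bond to selenium. The optimised structures have C7-Se5 at 2.03 Å at the reactant end of the path and C7-Se5 at 2.42 Å at the transition state. The forecast of 2.45 Å for C7-Se5 came out 0.03 Å too long, which counts as a hit. The new bond to oxygen is the other drawn change. Here the path has C2-O6 at 2.04 Å and C2-O6 at 1.42 Å at the product end of the path. The blind forecast of 2.15 Å for C2-O6 at the transition state came out 0.11 Å too long, which counts as a hit.

Bonding itself gives a second measure of the same structure, and here by bond order is meant the Wiberg bond order in the IAO basis, by charge the IAO charge, at B3LYP-D3(BJ)/def2-SVP. The two drawn changes stand at C2-O6 with a bond order of 0.37 at the transition state and C7-Se5 with a bond order of 0.48. Elsewhere in the ring the calculation has C9-C7 with a bond order of 1.35, C2-C9 with a bond order of 1.47 and Se5-O6 with a bond order of 1.16. The two atoms of the breaking bond can also be inspected. Selenium has a charge of 1.10 e on Se5 at the reactant end of the path and a charge of 0.80 e on Se5 at the transition state. Its former partner has a charge of -0.40 e on C7 at the reactant end of the path and a charge of -0.30 e on C7 at the transition state.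

What remains is the place of the saddle point between the two ends. C2-O6 has made 36% of its change in bond order, and C7-Se5 has made 40% of its change in bond order. The two forming and breaking bonds have made 38% of their change in bond order on average. At the transition state, C7-Se5 and C2-O6 are about equally far along. Along the path the bonds change in one stage. The blind forecast that the transition state would be early holds: this is an early transition state.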